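Question: how far can the median barrier of a class stand in for the barrier of one of its members, taken here for the rearrangement `C[C:2](N[N:9](C)[CH:8]=O)=[O:1]>>C[C:2]1([O:1][CH:8]=O)N[N:9]1C`?

The answer starts from the drawings. The reactant `C[C:2](=[O:1])N[N:9](C)[CH:8]=O` is an open chain. In it C2 bears a double bond to O1, and the nitrogen beside C2 is joined to N9. N9 carries a methyl group and the formyl carbon C8. The product `C[N:9]1N[C:2]1(C)[O:1][CH:8]=O` holds a ring of three atoms, made of C2, N9 and the nitrogen between them. N9-C2 forms and closes that ring. N9-C8 breaks, and C8-O1 forms, so the formyl group moves from nitrogen to oxygen. C2-O1 drops to a single bond. O1, C2, N9 and C8 are the reacting atoms, and at the transition state they make a ring of four atoms.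

What do the members share, and over which reactions is the counting done? What makes these reactions one class: N9-C2 and C8-O1 form, N9-C8 breaks, and C2-O1 changes its bond order; one reactant molecule; the RGD1 data set, computed anew at B3LYP-D3(BJ)/def2-SVP. Nothing else is shared by rule. The numbers of the class are counted over the 33 reactions of this class from the RGD1 data set that we have computed anew, each with a path of our own that joins its two ends.

On the energies that come now, barriers are counted from the minimum at the reactant end of the path; unless something else is named they are given in electronic energy, in the gas phase, at ωB97M-V/def2-TZVP//B3LYP-D3(BJ)/def2-SVP. How close does a median come to a member that it has not seen? The test over the members ends with a mean absolute error of 6.2 kcal/mol for the card's own estimate of the barrier in electronic energy (the median of the other members), each member left out in turn. As a count, for 15% of the members the left-out estimate lies within two kcal/mol of the calculated barrier.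

Where does the anchor lie? The members have a median barrier of the class of 67.8 kcal/mol in electronic energy above the minimum at the reactant end of the path. Toward the bottom of the spread stands a 10th-percentile barrier of the class of 59.5 kcal/mol.

What does this give for the case at hand? Here the class card's estimate of 68.2 kcal/mol for the barrier in electronic energy above the minimum at the reactant end of the path at ωB97M-V/def2-TZVP//B3LYP-D3(BJ)/def2-SVP in the gas phase, made without this reaction, came out 2.8 kcal/mol too high.

The transition state located for this rearrangement has a barrier of 65.4 kcal/mol in electronic energy above the minimum at the reactant end of the path at ωB97M-V/def2-TZVP//B3LYP-D3(BJ)/def2-SVP in the gas phase. Between reactant and product the calculation finds a reaction energy of 32.3 kcal/mol in electronic energy between the minima at the two ends of the path at ωB97M-V/def2-TZVP//B3LYP-D3(BJ)/def2-SVP in the gas phase.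

Can the same procedure place the atoms at the saddle point? Among the transition states counted there is a median N9-C2 length of 1.49 Å at the transition states of the class, with a 90th-percentile N9-C2 length of 1.60 Å. For the bond to oxygen there is a 90th-percentile C8-O1 length of 1.90 Å. Now the three bonds of this case, taken in turn. For the ring-closing bond, the class card's estimate of 1.49 Å for N9-C2 at the transition state, made without this reaction, came out 0.01 Å too short. For the bond from the formyl carbon to oxygen, the class card's estimate of 1.82 Å for C8-O1 at the transition state, made without this reaction, came out 0.02 Å too long. For the bond that the formyl carbon gives up, the class card's estimate of 1.73 Å for N9-C8 at the transition state, made without this reaction, came out 0.08 Å too long. The optimised saddle point itself shows N9-C2 at 1.50 Å and C8-O1 at 1.80 Å and N9-C8 at 1.65 Å at the transition state.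

How far has each bond come at that point? For this, bond orders are Wiberg bond orders in the IAO basis, at B3LYP-D3(BJ)/def2-SVP. By that measure at the transition state, N9-C2 is further along than C8-O1, and N9-C2 is further along than N9-C8 at the transition state. For the remaining pair, at the transition state, N9-C8 and C8-O1 are about equally far along. Along the path, the saddle point is central.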